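`C/[C:7](=[CH:9]\N)[CH2:8][CH:3]=O`

A: Take the ring of four reacting atoms at the saddle point, C3, C7, C8 and C9, in the step `C/[C:7](=[CH:9]\N)[CH2:8][CH:3]=O>>C[C:7]1([CH:3]=O)[CH:9](N)[CH2:8]1`.

B: Read the two ends for me. What is bonded to what?

A: On the left, C7 carries a methyl group, is doubly bonded to C9, which bears the amino group, and is joined to C8, a methylene carbon. C8 in turn holds C3, the aldehyde carbon. On the right, C7, C8 and C9 make a three-membered ring, with the amino group still on C9 and the aldehyde carbon now on C7.

B: Which bonds change on the way across?

A: C8-C9 forms and C7-C3 forms, C8-C3 breaks, and C7-C9 drops to a single bond.

B: Where was the saddle point found?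

A: It was optimised at B3LYP-D3(BJ)/def2-SVP in gas phase, along with the minima on both sides. Every other level here is a single point on those structures.

B: Then two questions. How high is the barrier at the geometry's own level, and how far does the number differ at the other levels?

A: One convention comes ahead of any energy: unless something else is named, an energy here is an electronic energy at B3LYP-D3(BJ)/def2-SVP in the gas phase, and a barrier is counted from the minimum at the reactant end of the path. For this step the calculation finds a barrier of 61.1 kcal/mol in electronic energy above the minimum at the reactant end of the path at B3LYP-D3(BJ)/def2-SVP in the gas phase.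

B: And between the two ends of the step?

A: Those two structures have a reaction energy of 5.6 kcal/mol in electronic energy between the minima at the two ends of the path at B3LYP-D3(BJ)/def2-SVP in the gas phase.

B: Now the first of the single points. What comes out for the step there?

A: That single point yields a barrier of 61.5 kcal/mol in electronic energy above the minimum at the reactant end of the path at B3LYP/def2-SVP//B3LYP-D3(BJ)/def2-SVP in the gas phase.

B: And for the two ends?

A: They come out with a reaction energy of 6.0 kcal/mol in electronic energy between the minima at the two ends of the path at B3LYP/def2-SVP//B3LYP-D3(BJ)/def2-SVP in the gas phase.

B: What is the shift against the geometry's own level?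

A: In electronic energy in the gas phase, the change from B3LYP-D3(BJ)/def2-SVP to B3LYP/def2-SVP//B3LYP-D3(BJ)/def2-SVP moves the barrier, counted from the minimum at the reactant end of the path, by 0.5 kcal/mol, which counts as about the same.

B: Last, the remaining single point. What does it say?

A: For the saddle point it has a barrier of 59.8 kcal/mol in electronic energy above the minimum at the reactant end of the path at M06-2X/def2-TZVP//B3LYP-D3(BJ)/def2-SVP in the gas phase.

B: And the two ends?

A: Those structures show a reaction energy of 2.4 kcal/mol in electronic energy between the minima at the two ends of the path at M06-2X/def2-TZVP//B3LYP-D3(BJ)/def2-SVP in the gas phase.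

B: The shift once more, against the geometry's own level?

A: In electronic energy in the gas phase, the change from B3LYP-D3(BJ)/def2-SVP to M06-2X/def2-TZVP//B3LYP-D3(BJ)/def2-SVP lowers the barrier, counted from the minimum at the reactant end of the path, by 1.3 kcal/mol.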